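Which groups sit on the atoms that are to react? Take nothing on trust and read the drawing: `O=c1o[cH:6][cH:3][cH:7][c:1]1F.CO[C:8]#[C:2]C>>CO[C:8]1=[C:2](C)[C@H:6]2OC(=O)[C@:1]1(F)[CH:7]=[CH:3]2`. In the pyrone ring, C1 carries the fluorine and stands next to the carbonyl carbon, while C6 carries a hydrogen and is bonded to the ring oxygen. C7 and C3 lie between these two carbons. On the alkyne, C8 bears the methoxy group and C2 bears the methyl group. Two bonds form, C1-C8 and C6-C2. As drawn, C7-C3 rises to a double bond, while C1-C7 and C3-C6 drop to single bonds and C8-C2 drops from a triple to a double bond. The step drawn here, read from left to right, is a Diels-Alder reaction of a 2-pyrone with an alkyne.

So far there is only a drawing, and a drawing proves nothing. The forecaster reasoned that the ring carbonyl and the fluorine on C1 would draw electrons out of the pyrone, and that C6 would be the carbon most eager to receive them. It reasoned that the methoxy group on C8 should push electron density onto C2, and that C2 would be the nucleophilic end. This pairing of C2 with C6 and of C8 with C1 was expected to put C6-C2 ahead of C1-C8 along the path. The second bond should close from the same saddle point, and the path should then run in one stage with no charged intermediate. The forecaster argued that this match of polarities should keep the barrier moderate. The forecaster judged that one developed bond beside an undeveloped one would leave the transition state central.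

Before any number is trusted, its terms must be plain. Energies are given in electronic energy at B3LYP-D3(BJ)/def2-SVP in the gas phase, unless something else is named, and a barrier is counted from the complex of the two partners. The bond orders are of Wiberg's kind, in the IAO basis and the charges are IAO charges.

The atoms to watch are C6 and C2, and C1 and C8. Where do they stand on the climb? 26% into the stretch of the path in which the bonds change, the electronic energy at B3LYP-D3(BJ)/def2-SVP in the gas phase stands at 24.2 kcal/mol above the complex of the two partners; C1-C8 is 2.50 Å long (bond order 0.13), C6-C2 is 2.24 Å long (0.26).

Where does the transition state lie? The transition state lies at 35% of the stretch of the path in which the bonds change. The blind forecast that the transition state would be central does not hold: judged by how far the bond changes have come at the transition state, 31% on average (under 40% early, over 60% late), the transition state is early; the per cent of the stretch says where it lies on the way, which is another measure.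

How high is that saddle? The calculation gives a 28.1 kcal/mol barrier in electronic energy above the complex of the two partners at ωB97M-V/def2-TZVP//B3LYP-D3(BJ)/def2-SVP in the gas phase. Beside it stands a 25.5 kcal/mol barrier in electronic energy above the complex of the two partners at B3LYP-D3(BJ)/def2-SVP in the gas phase. The blind forecast of 20.0 kcal/mol for the barrier in electronic energy above the complex of the two partners at B3LYP-D3(BJ)/def2-SVP in the gas phase came out 5.5 kcal/mol too low.

And where is each new bond half changed? C6-C2 is half changed at 42% of the stretch of the path in which the bonds change, and C1-C8 is half changed at 58% of that stretch. As for the sequence of the two, the blind forecast that C6-C2 would change before C1-C8 along the path has the numbers leaning its way: they put C6-C2 ahead, though not by enough on every measure for a firm call. In how many stages do the bonds change? The forecast that the path would run in one stage holds: along the path the bonds change in one stage.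

How short have C1-C8 and C6-C2 become further along? 97% into the stretch of the path in which the bonds change, the electronic energy at B3LYP-D3(BJ)/def2-SVP in the gas phase stands at 20.2 kcal/mol below the complex of the two partners; C1-C8 is 1.69 Å long (bond order 0.83), C6-C2 is 1.55 Å long (0.96).

At 97% of that stretch the path is not yet at its end: the energy there lies 13.1 kcal/mol above the minimum at the product end of the path. For the step as a whole the calculation finds a -33.3 kcal/mol reaction energy in electronic energy between the minima at the two ends of the path at B3LYP-D3(BJ)/def2-SVP in the gas phase.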